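`O=[C:8]=[CH:1]F.C[Si](C)(C)CC[CH:9]=[O:3]>>C[Si](C)(C)CC[C@H:9]1[C@H:1](F)[C:8](=O)[O:3]1`

`O=[C:8]=[CH:1]Br.C[Si](C)(C)CC[CH:9]=[O:3]>>C[Si](C)(C)CC[C@H:9]1[C@H:1](Br)[C:8](=O)[O:3]1`

Each of the two reactions drawn here, read from left to right, is a [2+2] cycloaddition of a ketene with a carbonyl compound to a beta-lactone.

Both the fluoro member and the bromo member start from the same aldehyde: its carbonyl carbon C9, double-bonded to O3, bears one hydrogen and a two-carbon chain that ends in a trimethylsilyl group. The partner in each case is a ketene with one substituent. Its central carbon C8 holds a terminal oxygen and a double bond to C1, and C1 holds one hydrogen and one halogen. The halogen is the one group that is changed: fluorine in the fluoro member, bromine in the bromo member. It sits directly on C1, an atom that gains a bond. In both members, C1-C9 forms and C8-O3 forms. C1-C8 drops to a single bond, and C9-O3 drops to a single bond. The silicon-bearing chain takes no part in any of these bond changes. Each product has a four-membered ring of three carbons and one oxygen. One ring carbon is the lactone carbonyl carbon, the next bears the halogen and a hydrogen, and the third bears a hydrogen and the silicon-bearing chain.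

All barriers here are electronic energies in the gas phase; one set of geometries, from B3LYP-D3(BJ)/def2-SVP, serves both levels; two barriers that lie 1.0 kcal/mol or less apart count as too close to call; the zero of both barriers is the separated molecules.

At B3LYP-D3(BJ)/def2-SVP, the fluoro member has a barrier of 7.1 kcal/mol and the bromo member one of 12.5 kcal/mol: the fluoro member has the lower barrier, by 5.4 kcal/mol.

At ωB97M-V/def2-TZVP one finds a barrier of 10.2 kcal/mol for the fluoro member and of 16.6 kcal/mol for the bromo member, a gap of 6.4 kcal/mol with the fluoro member as the lower.

Going from B3LYP-D3(BJ)/def2-SVP to ωB97M-V/def2-TZVP, the barrier of the fluoro member moves by +3.1 kcal/mol, that of the bromo member by +4.1 kcal/mol; the gap, the bromo member's barrier less the fluoro member's, goes from +5.4 kcal/mol to +6.4 kcal/mol: a move of 1.0 kcal/mol.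

Among 461 counted pairs that 357 reactions of the class form, the median size of a barrier's move is 4.7 kcal/mol, that of a gap's move 0.7 kcal/mol; 1.5 kcal/mol or less is the move of eight gaps in ten; 338 of the pairs have a gap that is called at B3LYP-D3(BJ)/def2-SVP: at ωB97M-V/def2-TZVP the order is kept in 306 of these, turned round in 4 and too close to call in 28; this pair is among those counted.

Should a further pair of this class come up, the estimate of the gap at ωB97M-V/def2-TZVP is the gap at B3LYP-D3(BJ)/def2-SVP, to within 1.5 kcal/mol in eight cases of ten; a barrier by itself moves by 4.7 kcal/mol in the median, at least twice as far as a gap (0.7 kcal/mol); none of these numbers says how accurate either level is.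

Worked on this pair: a move of 1.0 kcal/mol, within the allowance of 1.5 kcal/mol; the fluoro member has the lower barrier at B3LYP-D3(BJ)/def2-SVP and at ωB97M-V/def2-TZVP alike: the order holds.

How often such an estimate holds was counted on some computed cases of the class; for further cases it may hold less often.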